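The question is which bonds change between the named atoms of this molecule, what barrier the step has, and what allowance that leaves on a next step of its class. The reactant `C[O:2][C:9][CH2:5]c1ccco1` has a methoxy group on C9, joined through O2, and a furan ring on C5, and a single bond links C5 to C9. The product is `C[O:2]/[CH:9]=[CH:5]/c1ccco1`. As drawn, from left to right, this step is a 1,2-shift of hydrogen in a singlet carbene.

C9 is the carbene carbon: it has two neighbours, O2 and C5, and bears no hydrogen. O2 links C9 to the methyl group. C5 has four neighbours: C9, the ring carbon next to the furan oxygen, H5, and a second hydrogen that carries no label. The methoxy group thus stands on the carbene carbon itself, and the furan ring stands on the adjacent carbon, the one that holds the migrating hydrogen. The furan ring has five members, four carbons and one oxygen, and both sides of the arrow draw it alike. Neither structure carries a formal charge, and the two are isomers: no atom enters or leaves.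

H5 is the atom that changes its partner, passing between two atoms already bonded to each other: H5-C5 breaks and H5-C9 forms. O2-C9 is drawn as a single bond in both structures. C5-C9 rises to a double bond, and the product is an alkene: C9 now bears the former H5 and O2, and C5 bears the unnamed hydrogen and the furan ring.

Geometries from B3LYP-D3(BJ)/def2-SVP; on them electronic energies in the gas phase, barriers from the reactant at its lowest located minimum. This step's barrier reads 18.7 kcal/mol at B3LYP-D3(BJ)/def2-SVP and 20.0 kcal/mol at B3LYP-D3(BJ)/def2-TZVP, a move by +1.3 kcal/mol. That move has a median of +1.0 kcal/mol in its class (117 steps computed alike) and runs from +0.3 kcal/mol to +1.8 kcal/mol in eight of ten: this step lies inside that span. Add the class's median to a barrier at B3LYP-D3(BJ)/def2-SVP: in eight of ten or more of these steps the sum lay within 0.8 kcal/mol of the barrier at B3LYP-D3(BJ)/def2-TZVP; on a next step of the class allow for as much. For this step the sum is 19.7 kcal/mol and the barrier at B3LYP-D3(BJ)/def2-TZVP 20.0 kcal/mol: 0.3 kcal/mol apart, within the allowance; without the median added the miss is 1.3 kcal/mol; this step is one of the 117 steps counted.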